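Let us look at which groups sit on the reacting atoms in the step as drawn, `[CH:2]#[N+:9][NH-:7].C[Si](C)(C)OC[C:1]#[CH:5]>>C[Si](C)(C)OC[c:1]1[nH:7][n:9][cH:2][cH:5]1`. Partner A is `[CH:2]#[N+:9][NH-:7]`, which bears C2, N7 and N9, and partner B is `[CH:5]#[C:1]CO[Si](C)(C)C`, which bears C1 and C5. In partner A, C2 carries one hydrogen and a triple bond to N9, which holds the formal positive charge, and N7 carries one hydrogen and the formal negative charge. In partner B, C5 carries one hydrogen, and C1 carries a methylene group joined through oxygen to a trimethylsilyl group. As drawn, from left to right, this step is a 1,3-dipolar cycloaddition of a nitrile imine to an alkyne. Two bonds form, C2-C5 and N7-C1. The product as drawn holds a ring of five atoms. The methylene group stays on C1 in the product.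

Now let us hear what a forecaster would make of these structures. The forecaster reasoned that C2 would be the more nucleophilic end of partner A. It reasoned that the carbon-carbon pairing would have the better orbital match. It expected C2-C5 to be further along than N7-C1 at the transition state. The forecaster judged that N7 would be the less nucleophilic end and that the substituent on C1 would hold that bond back, so it expected N7-C1 to be the longer of the two. For the height, the forecaster reasoned that a small frontier gap would ease the electronic part of the barrier. It expected the cost of bringing two molecules together to weigh on the free energy. The forecaster thought the remote silyl ether would change little.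

Now we go to the saddle point itself. The optimised structure has lengths of 2.36 Å for C2-C5 and 2.37 Å for N7-C1 at the transition state. On the carbon-carbon distance, the forecast of 2.20 Å for C2-C5 was 0.16 Å too short. The forecast of 2.48 Å for N7-C1 was 0.11 Å too long, which counts as a hit. We write beside these a C2-C5 distance of 1.42 Å at the product end of the path and an N7-C1 distance of 1.36 Å.

We need a measure now: bond orders are Wiberg bond orders in the IAO basis and charges are IAO charges, at B3LYP-D3(BJ)/def2-SVP. The bond order of C2-C5 at the transition state, 0.23, and that of N7-C1, 0.19, are about the same. C2-C5 has made 17% of its change in bond order at the transition state, and N7-C1 has made 15% of its change in bond order. The blind forecast that C2-C5 would be further along than N7-C1 at the transition state does not hold: C2-C5 and N7-C1 are about equally far along at the transition state. Inside partner B, the triple bond stands at a C5-C1 bond order of 2.63 at the transition state. Inside partner A, we find a C2-N9 bond order of 2.13 and an N9-N7 bond order of 1.51. On average the two forming bonds stand at 16% of their change in bond order. Where does that place the saddle point, and how many stages do we see? The saddle point is early, and the path runs in one stage.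

Which partner gives electrons? Partner A has given up 0.05 e of charge at the transition state, and partner B has taken up 0.05 e of charge at the transition state.

How high is the climb? Before any height, we fix the convention: unless something else is named, barriers are counted from the separated molecules and given in free energy (low modes after Grimme, 1 M), in the gas phase, at ωB97M-V/def2-TZVP//B3LYP-D3(BJ)/def2-SVP. For this step the calculation arrives at an 18.2 kcal/mol barrier in free energy (low modes after Grimme, 1 M) above the separated molecules at ωB97M-V/def2-TZVP//B3LYP-D3(BJ)/def2-SVP in the gas phase. The blind forecast of 19.0 kcal/mol for the barrier in free energy (low modes after Grimme, 1 M) above the separated molecules at ωB97M-V/def2-TZVP//B3LYP-D3(BJ)/def2-SVP in the gas phase was 0.8 kcal/mol too high, which counts as a hit.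

What does it cost to bend each partner into shape? The electronic distortion energy of partner B at B3LYP-D3(BJ)/def2-SVP in the gas phase, 5.2 kcal/mol, is smaller than that of partner A, 10.4 kcal/mol. The 10.4 kcal/mol of electronic energy to distort partner A, the 5.2 kcal/mol of electronic energy to distort partner B and the electronic interaction energy of -13.1 kcal/mol between them add up to the barrier of 2.5 kcal/mol in electronic energy above the separated molecules at B3LYP-D3(BJ)/def2-SVP in the gas phase.

Where does the step end? It closes with a reaction energy that comes to -95.7 kcal/mol in free energy (low modes after Grimme, 1 M) between the separate, relaxed molecules of the two sides at ωB97M-V/def2-TZVP//B3LYP-D3(BJ)/def2-SVP in the gas phase.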